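Let us begin at the reactant end of the path, with the two partners on the board. The whole change is `Clc1ccc([CH:9]=[N+:3]=[N-:6])cc1.C/[CH:4]=[CH:8]/C=O>>C[C@H:4]1[N:6]=[N:3][C@H:9](c2ccc(Cl)cc2)[C@@H:8]1C=O`. The step drawn here, read from left to right, is a 1,3-dipolar cycloaddition of a diazo compound to an alkene.

Take the left-hand molecule. C9 carries one hydrogen and the chlorinated benzene ring, and it is doubly bonded to N3; N3 is doubly bonded in turn to the terminal N6. N3 has a formal positive charge and N6 a formal negative charge. Now the right-hand molecule. C4 carries the methyl group, C8 carries the aldehyde group, and C8 and C4 share the double bond.

What must change can be read off the drawing. Two bonds form: C9-C8 and N6-C4. C9 and C8 come from different molecules, as do N6 and C4. C9-N3 drops to a single bond, and so does C8-C4. The atoms C9, N3, N6, C4 and C8 end up in one ring of five atoms, with the methyl group on C4, the aldehyde group on C8 and the benzene ring on C9. In that ring N3 and N6 sit side by side between C9 and C4. The two formal charges are gone from the drawing of the product, and the ring holds three stereocentres, at C4, C8 and C9.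

Those are the drawn ends. To follow the path between them we need two conventions. Charges are IAO charges and bond orders are Wiberg bond orders in the IAO basis. Unless something else is named, barriers are counted from the complex of the two partners and given in electronic energy, in the gas phase, at B3LYP-D3(BJ)/def2-SVP.

Where do C9, C8, N6 and C4 stand on the way up? 23% of the way along the stretch of the path in which the bonds change, the electronic energy at B3LYP-D3(BJ)/def2-SVP in the gas phase lies 15.8 kcal/mol above the complex of the two partners; C9-C8 measures 2.55 Å (bond order 0.11), N6-C4 measures 2.34 Å (0.16).

Where does the transition state lie? 46% of the stretch of the path in which the bonds change lies before the transition state. How high does it stand? The climb to it is a barrier that comes to 20.3 kcal/mol above the complex of the two partners, in electronic energy at B3LYP-D3(BJ)/def2-SVP in the gas phase. We write beside it a barrier that comes to 21.5 kcal/mol above the complex of the two partners, in electronic energy at ωB97M-V/def2-TZVP//B3LYP-D3(BJ)/def2-SVP in the gas phase. Is this saddle point early or late? Early or late is judged here by the bond orders: on average the two forming bonds have come 37% of their way at the transition state (early under 40%, late over 60%), which makes it early; the place on the way, in per cent of the stretch, is a second measure. The path has a single stage.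

Further along the path, what do C9-C8 and N6-C4 look like? 50% of the way along the stretch of the path in which the bonds change, the electronic energy at B3LYP-D3(BJ)/def2-SVP in the gas phase lies 20.2 kcal/mol above the complex of the two partners; C9-C8 measures 2.26 Å (bond order 0.35), N6-C4 measures 2.03 Å (0.46). The point at 50% of that stretch is not the path's end: its energy stands 34.3 kcal/mol above the minimum at the product end of the path. The calculation finds a reaction energy that comes to -14.1 kcal/mol between the minima at the two ends of the path, in electronic energy at B3LYP-D3(BJ)/def2-SVP in the gas phase. B3LYP-D3(BJ)/def2-SVP puts this step's reaction energy too high: on the same geometries ωB97M-V/def2-TZVP gives -24.6 kcal/mol.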